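`C1O[C@@H:6]2[CH2:5][C@@H:2]2[O:4]1`

Start with the bonds, and follow the labels. C5-C2 breaks, and C2-C6 breaks as well. Both belong to the small carbon ring of `C1O[C@@H:6]2[CH2:5][C@@H:2]2[O:4]1`, made of C2, C5 and C6, which shares the edge between C2 and C6 with a five-membered ring that holds two oxygen atoms. What is left once those two bonds are gone? C5 keeps only C6 as its ring partner, and C5-C6 rises to a double bond. C2 keeps only O4 as a heavy-atom neighbour, and C2-O4 rises to a double bond. You now have the open chain `C(O[CH:6]=[CH2:5])[O+:4]=[CH-:2]`, drawn with a positive formal charge on O4 and a negative one on C2, and with a vinyl ether end at C6 and C5.

What does the saddle point look like? Three of the four labelled atoms form a ring there, and one bond that changes lies outside that ring.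

Now the questions you want to put to any barrier you meet in a paper. How high is this one? And how far does the number depend on the level that was asked? A word on the convention comes before any energy: the level is B3LYP-D3(BJ)/def2-SVP in the gas phase and the energies are given in electronic energy, unless something else is named; a barrier is counted from the minimum at the reactant end of the path. The saddle point and the minima on both sides were optimised once, at that level, and every other level is a single point on those structures.

Take the barriers one level after another: keeping the structures of the saddle point and of the minima on both sides as B3LYP-D3(BJ)/def2-SVP gave them, the barrier in electronic energy above the minimum at the reactant end of the path in the gas phase is 58.2 kcal/mol at B3LYP-D3(BJ)/def2-SVP, 58.9 kcal/mol at B3LYP/def2-SVP, 62.4 kcal/mol at M06-2X/def2-TZVP and 60.9 kcal/mol at ωB97M-V/def2-TZVP.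

How much energy separates the two ends of the path? For the geometry's own level the calculation yields a 50.9 kcal/mol reaction energy in electronic energy between the minima at the two ends of the path at B3LYP-D3(BJ)/def2-SVP in the gas phase. Leave the dispersion term out and you get a 50.1 kcal/mol reaction energy in electronic energy between the minima at the two ends of the path at B3LYP/def2-SVP//B3LYP-D3(BJ)/def2-SVP in the gas phase. The next level in our order returns a 53.9 kcal/mol reaction energy in electronic energy between the minima at the two ends of the path at M06-2X/def2-TZVP//B3LYP-D3(BJ)/def2-SVP in the gas phase. The remaining one has a 51.8 kcal/mol reaction energy in electronic energy between the minima at the two ends of the path at ωB97M-V/def2-TZVP//B3LYP-D3(BJ)/def2-SVP in the gas phase.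

Now you can ask for the shifts in the barrier, in the same order of levels. To begin, set against B3LYP-D3(BJ)/def2-SVP, B3LYP/def2-SVP//B3LYP-D3(BJ)/def2-SVP moves the barrier, counted from the minimum at the reactant end of the path, by 0.8 kcal/mol, which counts as about the same, both in electronic energy in the gas phase. Next, set against B3LYP-D3(BJ)/def2-SVP, M06-2X/def2-TZVP//B3LYP-D3(BJ)/def2-SVP raises the barrier, counted from the minimum at the reactant end of the path, by 4.2 kcal/mol, both in electronic energy in the gas phase. And to close the list, set against B3LYP-D3(BJ)/def2-SVP, ωB97M-V/def2-TZVP//B3LYP-D3(BJ)/def2-SVP raises the barrier, counted from the minimum at the reactant end of the path, by 2.7 kcal/mol, both in electronic energy in the gas phase.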